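Bonds to make and break in `Cl[C:5]#[N+:7][O-:8].COC[C:3](C(F)F)=[O:2]>>COC[C@@:3]1(C(F)F)[O:8][N:7]=[C:5](Cl)[O:2]1`: C5-O2 and O8-C3 form, C5-N7 drops to a double bond, and O2-C3 drops to a single bond. As drawn, from left to right, this step is a 1,3-dipolar cycloaddition of a nitrile oxide to a carbonyl group. On the left, `[O-:8][N+:7]#[C:5]Cl` is the nitrile oxide: a chain of chlorine, C5, N7 and O8, with a triple bond between C5 and N7, a formal plus charge on N7 and a formal minus charge on O8. Its partner `COC[C:3](=[O:2])C(F)F` is a ketone: C3 carries the carbonyl oxygen O2, a difluoromethyl group and a methoxymethyl group. On the right stands a single molecule, `COC[C@@:3]1(C(F)F)[O:8][N:7]=[C:5](Cl)[O:2]1`, which contains every atom of both reactants. Its ring has five atoms and reads C3, O8, N7, C5, O2 and back to C3. This product carries no formal charges. The chlorine sits on C5, the ring carbon of the carbon-nitrogen double bond. C3 has four single bonds, to O2, O8, the difluoromethyl group and the methoxymethyl group; these four are all different, and the drawing gives one configuration at C3. Electronic energies in the gas phase are used throughout; each reaction energy is taken between the separate, relaxed molecules of the two sides; one set of geometries, optimised at B3LYP-D3(BJ)/def2-SVP, serves both levels. This step's reaction energy is -47.7 kcal/mol at M06-2X/def2-TZVP and -50.3 kcal/mol at ωB97M-V/def2-TZVP, a shift of -2.6 kcal/mol. For this class (73 counted steps), the median shift is -2.1 kcal/mol and eight of ten fall between -2.7 kcal/mol and -1.2 kcal/mol; this step is among those counted and lies inside that span. On a further step of the class, the class's rule gives its reaction energy at ωB97M-V/def2-TZVP as the one at M06-2X/def2-TZVP less 2.1 kcal/mol, allowing 0.9 kcal/mol (how far the span above reaches from its median); such a margin covers the move from one level to the other and says nothing of the error left at the second. Worked on this step, -47.7 kcal/mol less 2.1 kcal/mol makes -49.8 kcal/mol; at ωB97M-V/def2-TZVP the calculation gives -50.3 kcal/mol; the difference, 0.5 kcal/mol, is inside the margin.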